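The forecaster had the drawn structures, the list of bonds that change, the boat shape of the six-atom ring and the level of theory. It had no energy, no length and no bond order from the calculation.

The molecule is `C=C(C=O)CCC(=C)C=O`, and with labels on the reacting atoms it reads `O=C[C:8](=[CH2:4])[CH2:1][CH2:3][C:6](C=O)=[CH2:7]`. Two methylene carbons, C1 and C3, make the link in the middle. Each of them is attached to an alkene carbon, C8 on one side and C6 on the other, and each of those two carbons carries a formyl group and a terminal methylene, C4 on C8 and C7 on C6. In the step, C1-C3 breaks and C4-C7 forms. On paper C4-C8 and C6-C7 each drop to a single bond. C8-C1 and C3-C6 each rise to a double bond. The product, `O=C[C:8]([CH2:4][CH2:7][C:6](C=O)=[CH2:3])=[CH2:1]`, is the same compound as the starting material with the atoms relabelled.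

From that identity of the two sides the forecaster reasoned that the transition state should sit at the symmetric midpoint. It expected the breaking and the forming bond to be equal in length there, and it expected the position along the path to be central.

For the lengths, the forecaster argued from the place of the formyl groups. It reasoned that C8 and C6 would carry the unpaired character of a cyclohexane-diyl-like limit, and that the carbonyl groups could spread that character out. The forecaster concluded that this should pull the structure toward a tighter geometry, with both partial bonds shorter than in the unsubstituted parent.

For the barrier, the forecaster thought that the same stabilisation should take something off the parent's value. It expected the boat arrangement to cost extra over the chair, through eclipsing along the two chains and an unfavourable contact between the two central carbons. The forecaster judged that the formyl groups should ease that boat penalty somewhat, since it thought the stabilisation would be available in the boat as well. Its guessed barrier was built from these three contributions.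

Now to the optimised saddle point, starting with the geometry. The link that has to go starts out as C1-C3 at 1.55 Å at the reactant end of the path. In the boat-shaped ring of six reacting atoms the calculation has C1-C3 at 2.08 Å at the transition state. The forecast of 1.85 Å for C1-C3 came out 0.23 Å too short. The new link across the two methylene ends appears as C4-C7 at 2.08 Å. For this bond, the forecast of 1.85 Å for C4-C7 came out 0.23 Å too short. Once the step is over it is an ordinary single bond, C4-C7 at 1.55 Å at the product end of the path.

The next question is how far the bonding has moved at that point. A word on definitions: charges are IAO charges and bond orders are Wiberg bond orders in the IAO basis, at B3LYP-D3(BJ)/def2-SVP. The two partial links show up as C4-C7 with a bond order of 0.49 at the transition state and C1-C3 with a bond order of 0.49. The four bonds of the two three-carbon arms are C8-C1 with a bond order of 1.37, C3-C6 with a bond order of 1.37 and C4-C8 with a bond order of 1.37, and the fourth is C6-C7 with a bond order of 1.37. Expressed as progress, on average the two forming and breaking bonds stand at 50% of their change in bond order. The vibration that carries the molecule over the top is a single imaginary frequency of 530i cm-1, and within it C4-C7 makes up 50% of the stretching of the two forming and breaking bonds in the imaginary mode. As to where the saddle point lies along the way, the blind forecast that the transition state would be central holds: the transition state is central. On the course of the path, the path has a single stage.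

What remains is the height of the climb. The convention for energies is this: unless something else is named, an energy here is an electronic energy at ωB97M-V/def2-TZVP on geometries from B3LYP-D3(BJ)/def2-SVP in the gas phase, and a barrier is counted from the reactant at its lowest located minimum. The two sides being the same compound, the computed balance is a reaction energy of 0.0 kcal/mol in electronic energy between the separate, relaxed molecules of the two sides at ωB97M-V/def2-TZVP//B3LYP-D3(BJ)/def2-SVP in the gas phase. For the boat route the calculation arrives at a barrier in electronic energy above the reactant at its lowest located minimum at ωB97M-V/def2-TZVP//B3LYP-D3(BJ)/def2-SVP in the gas phase that comes to 44.4 kcal/mol. The blind forecast of 36.0 kcal/mol for the barrier in electronic energy above the reactant at its lowest located minimum at ωB97M-V/def2-TZVP//B3LYP-D3(BJ)/def2-SVP in the gas phase came out 8.4 kcal/mol too low.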